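The reactant `C=[C:7]([C:6](=O)O)[C:8](=O)[N:4](C)C` carries two carbonyl groups on one alkene carbon. C7 is that carbon: it bears a terminal methylene group through a double bond, the carboxylic acid carbon C6 and the amide carbon C8. C8 holds its carbonyl oxygen and the nitrogen N4, which bears two methyl groups. C6 holds a carbonyl oxygen and a hydroxyl group. The products are `C[N:4](C)[C:6](=O)O` and `C=[C:7]=[C:8]=O`. In the step N4-C6 forms, C6-C7 breaks and N4-C8 breaks. The reacting atoms N4, C8, C7 and C6 form a ring of four atoms at the transition state.

From the structures one would expect a costly step. The forecaster reasoned that the small cyclic arrangement is unfavourable. It reasoned that the lone pair of N4 is shared with the carbonyl at C8, so that N4 should be a poor nucleophile. The forecaster judged C6 to be a mediocre electrophile. It thought that the cumulated product is a high-energy species, so that the transition state should be late and look like the products. On the sequence, the forecaster expected N4 to bind to C6 before the amide bond to C8 lengthens. It argued that the carbonyl at C6 could take up electron density, while the amide bond would resist cleavage until the new bond compensates. The forecaster pictured a single transition state on a path in two stages, with bond formation expected in the opening stage and the fragmentation expected in the closing one.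

Two conventions are needed for the walk along the path. For the energies, energies are given in electronic energy at B3LYP-D3(BJ)/def2-SVP in the gas phase, unless something else is named, and a barrier is counted from the minimum at the reactant end of the path. For the bonds, the bond orders are of Wiberg's kind, in the IAO basis.

The place to look on the reactant side is the distance between N4 and the acid carbon, set beside the two bonds that are to be given up: at 25% of the stretch of the path in which the bonds change the electronic energy at B3LYP-D3(BJ)/def2-SVP in the gas phase is 26.9 kcal/mol above the minimum at the reactant end of the path, with N4-C6 at 2.25 Å (bond order 0.10), C6-C7 at 1.53 Å (0.93), N4-C8 at 1.42 Å (1.02).

Where does the top of the path lie? In the calculation, the transition state comes at 66% of the stretch of the path in which the bonds change. The climb to it is a barrier in electronic energy above the minimum at the reactant end of the path at B3LYP-D3(BJ)/def2-SVP in the gas phase that comes to 70.5 kcal/mol. A single-point energy on the same geometries yields a barrier in electronic energy above the minimum at the reactant end of the path at ωB97M-V/def2-TZVP//B3LYP-D3(BJ)/def2-SVP in the gas phase that comes to 71.7 kcal/mol. As to the height, the blind forecast of 52.0 kcal/mol for the barrier in electronic energy above the minimum at the reactant end of the path at B3LYP-D3(BJ)/def2-SVP in the gas phase came out 18.5 kcal/mol too low. On the location of the saddle point, the blind forecast that the transition state would be late does not hold: judged by how far the bond changes have come, the transition state is central.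

Beyond the top, what remains to be inspected is the link between C6 and C7 and the old amide bond: at 74% of the stretch of the path in which the bonds change the electronic energy at B3LYP-D3(BJ)/def2-SVP in the gas phase is 67.1 kcal/mol above the minimum at the reactant end of the path, with N4-C6 at 1.48 Å (bond order 0.88), C6-C7 at 2.33 Å (0.13), N4-C8 at 1.78 Å (0.50).

How do the three changes spread over the path? The computed bond orders show that N4-C6 reaches half of its change at 54% of the stretch of the path in which the bonds change, and that C6-C7 reaches half of its change at 60% of that stretch. For the amide bond, N4-C8 reaches half of its change at 68% of that stretch. The blind forecast that N4-C6 would change before N4-C8 along the path has the numbers leaning in its favour: they put N4-C6 ahead, though not by enough on every measure for a firm call. Concerning the form of the path as a whole, the forecast that the path would run in two stages does not hold: the path runs in one stage.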